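`[H]/[N:8]=[CH:4]/[C:6]1(N)N[C:3]1(C)[NH:9]N`

Two bonds have to break and one has to form. N9-H9 breaks and N8-H9 forms, so H9 passes from the hydrazine nitrogen N9 to the imine nitrogen N8. C6-C3 breaks as well, and that is the carbon-carbon bond of the three-membered ring in `[H]/[N:8]=[CH:4]/[C:6]1(N)N[C:3]1(C)[NH:9]N`.

What happens to the bonds in between? As drawn, C3-N9 rises to a double bond, C6-C4 rises to a double bond, and N8-C4 drops to a single bond. The product is the open chain `C/[C:3](N/[C:6](N)=[CH:4]\[NH2:8])=[N:9]/N`, in which the former ring nitrogen still joins C3 and C6.

Which atoms take part at the saddle point? H9, N9, C3, C6, C4 and N8: at the transition state the reacting atoms form a ring of six atoms.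

How high is the barrier of this step, and how does the number depend on the level at which the energy is taken? The saddle point and the minima on both sides were optimised once; every further level is a single point on those structures. For the energies, the level is B3LYP-D3(BJ)/def2-SVP in the gas phase and the energies are given in electronic energy, unless something else is named; a barrier is counted from the minimum at the reactant end of the path. The geometry's own level yields a barrier of 15.1 kcal/mol in electronic energy above the minimum at the reactant end of the path at B3LYP-D3(BJ)/def2-SVP in the gas phase, and the step ends with a reaction energy of -26.6 kcal/mol in electronic energy between the minima at the two ends of the path at B3LYP-D3(BJ)/def2-SVP in the gas phase.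

What does the dispersion term contribute? With it left out, the calculation finds a barrier of 15.9 kcal/mol in electronic energy above the minimum at the reactant end of the path at B3LYP/def2-SVP//B3LYP-D3(BJ)/def2-SVP in the gas phase. Seen from the other side, at B3LYP-D3(BJ)/def2-SVP, in electronic energy, the D3(BJ) dispersion term moves the barrier, counted from the minimum at the reactant end of the path, by 0.8 kcal/mol, which counts as about the same. The energy of the step then comes out as a reaction energy of -27.7 kcal/mol in electronic energy between the minima at the two ends of the path at B3LYP/def2-SVP//B3LYP-D3(BJ)/def2-SVP in the gas phase.

What does the next level say? Here the result is a barrier of 23.0 kcal/mol in electronic energy above the minimum at the reactant end of the path at M06-2X/def2-TZVP//B3LYP-D3(BJ)/def2-SVP in the gas phase. Against the geometry's own level, going from B3LYP-D3(BJ)/def2-SVP to M06-2X/def2-TZVP//B3LYP-D3(BJ)/def2-SVP, in electronic energy in the gas phase, raises the barrier, counted from the minimum at the reactant end of the path, by 7.9 kcal/mol. Beside it stands a reaction energy of -22.1 kcal/mol in electronic energy between the minima at the two ends of the path at M06-2X/def2-TZVP//B3LYP-D3(BJ)/def2-SVP in the gas phase.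

And the remaining level? Its single points lead to a barrier of 23.4 kcal/mol in electronic energy above the minimum at the reactant end of the path at ωB97M-V/def2-TZVP//B3LYP-D3(BJ)/def2-SVP in the gas phase, with a reaction energy of -21.8 kcal/mol in electronic energy between the minima at the two ends of the path at ωB97M-V/def2-TZVP//B3LYP-D3(BJ)/def2-SVP in the gas phase. As for the shift, going from B3LYP-D3(BJ)/def2-SVP to ωB97M-V/def2-TZVP//B3LYP-D3(BJ)/def2-SVP, in electronic energy in the gas phase, raises the barrier, counted from the minimum at the reactant end of the path, by 8.3 kcal/mol.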